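`C[N-:8][N+:6]#[C:1]c1ccc(F)cc1.C=[C:4]=[CH2:9]`

The bonds of this step change in a ring of five reacting atoms at the saddle point: C1, N6, N8, C4 and C9. The reaction as drawn holds them all: `C[N-:8][N+:6]#[C:1]c1ccc(F)cc1.C=[C:4]=[CH2:9]>>C=[C:4]1[N:8](C)[N:6]=[C:1](c2ccc(F)cc2)[CH2:9]1`.

As drawn, from left to right, this step is a 1,3-dipolar cycloaddition of a nitrile imine to an alkene.

What does the nitrile imine bring to that ring? In `C[N-:8][N+:6]#[C:1]c1ccc(F)cc1` three atoms stand in a chain: C1, N6, N8. C1 bears a para-fluorophenyl ring and is triply bonded to N6. N6 carries a formal positive charge. N8 carries a formal negative charge and a methyl group. The two ends of the chain are C1 and N8.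

What does the alkene bring? `C=[C:4]=[CH2:9]` is allene, three carbons in a row joined by two double bonds. C4 is the central carbon and C9 is a methylene end. C9-C4 is the double bond that reacts. The other double bond, from C4 to the unlabelled methylene end, is drawn on both sides of the reaction.

Which bonds form? Two do. C1-C9 is a new bond between the aryl-bearing carbon and the methylene end. N8-C4 is a new bond between the methylated nitrogen and the central carbon.

Which drawn bonds change their order? C1-N6 drops to a double bond. C9-C4 drops to a single bond. N8-N6 is drawn as a single bond on both sides.

What is new in the product? `C=[C:4]1[CH2:9][C:1](c2ccc(F)cc2)=[N:6][N:8]1C` carries no formal charge and holds a new five-membered ring. In it C1 bears the fluorophenyl ring and a double bond to N6, N8 bears the methyl group, C4 bears an exocyclic double bond to the unlabelled methylene, and C9 is a ring methylene between C1 and C4.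

B3LYP-D3(BJ)/def2-SVP for energies, geometries and harmonic frequencies alike, ideal gases at 298.15 K and 1 atm each; in this class two molecules meet at the saddle point, and barriers count from the separated molecules. From electronic to Gibbs free energy a barrier adds three changes: zero-point energy, thermal enthalpy, and entropy times minus the temperature. A correction of +12.6 kcal/mol leads from 4.6 kcal/mol in electronic energy to 17.2 kcal/mol in free energy. By itself the entropy term is +12.0 kcal/mol: two molecules that moved freely are one unit at the saddle point, and that motion is now vibration. Four in five of 176 counted reactions of the class show a correction from +12.5 kcal/mol to +14.3 kcal/mol, median +13.2 kcal/mol; here it lies inside that range. Adding 13.2 kcal/mol to the electronic barrier of each of these reactions gave the one in free energy to within 1.1 kcal/mol in at least four cases in five: the margin to keep. This reaction's own sum, 17.8 kcal/mol, misses the computed 17.2 kcal/mol by 0.6 kcal/mol: inside the margin.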